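`N#Cc1cccc([N:9]2[CH2:2][C:6]2(C#N)C#N)c1>>N#Cc1cccc([N+:9](=[CH2:2])[C-:6](C#N)C#N)c1`

`COc1ccc([N:9]2[CH2:2][C:6]2(C#N)C#N)cc1>>COc1ccc([N+:9](=[CH2:2])[C-:6](C#N)C#N)cc1`

Each of the two reactions drawn here, read from left to right, is a ring opening of an aziridine to an azomethine ylide.

The single change between the two structures is the group on N9: a 3-cyanophenyl group in the 3-cyanophenyl member, a 4-methoxyphenyl group in the 4-methoxyphenyl member. Each reactant is an aziridine, a saturated three-membered ring of one nitrogen and two carbons. Around that ring, N9 carries the aryl group, C2 is a methylene carbon and C6 carries two cyano groups. In the 3-cyanophenyl member a third cyano group sits on the benzene ring, meta to the carbon bonded to N9. In the 4-methoxyphenyl member a methoxy group sits on the benzene ring, para to that carbon. The aryl group as a whole is attached directly to N9, while each of these two substituents stands on a ring carbon that is not bonded to N9. In both members C6-C2 breaks, and the three-membered ring opens. N9-C2 rises to a double bond. The bond joining the nitrogen to the dicyano carbon is drawn single on both sides. Each product is an azomethine ylide with the three-membered ring gone. Its nitrogen N9 carries a formal positive charge and is bonded to the aryl group, to the methylene end C2 and to C6. C6 carries a formal negative charge and keeps its two cyano groups.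

No lower barrier is named where the two lie within 1.0 kcal/mol; the geometries come from B3LYP-D3(BJ)/def2-SVP for both levels; the numbers compared are electronic energies in the gas phase; either member's barrier starts from the reactant at its lowest located minimum. The 3-cyanophenyl member's barrier stands at 25.2 kcal/mol and the 4-methoxyphenyl member's at 23.8 kcal/mol at B3LYP-D3(BJ)/def2-SVP, a gap of 1.4 kcal/mol with the 4-methoxyphenyl member as the lower. The 3-cyanophenyl member comes to a barrier of 25.8 kcal/mol at B3LYP-D3(BJ)/def2-TZVP, the 4-methoxyphenyl member to one of 24.4 kcal/mol; between the two lies a gap of 1.4 kcal/mol, the 4-methoxyphenyl member being the lower. Set against B3LYP-D3(BJ)/def2-SVP, B3LYP-D3(BJ)/def2-TZVP moves the 3-cyanophenyl member's barrier by +0.6 kcal/mol and the 4-methoxyphenyl member's by +0.6 kcal/mol: taken as the 4-methoxyphenyl member's barrier less the 3-cyanophenyl member's, the gap is -1.4 kcal/mol before the change and after, no move to the tenth. Across 90 counted pairs of 50 reactions in this class, barriers move by 0.6 kcal/mol in the median, gaps by 0.1 kcal/mol, each taken without its sign; in eight of ten pairs the gap moves by 0.1 kcal/mol at most; 16 of the pairs have a gap that is called at B3LYP-D3(BJ)/def2-SVP: at B3LYP-D3(BJ)/def2-TZVP the order is kept in 14 of these, turned round in none and too close to call in 2; this pair is one of those counted. As for a further pair of this class, the estimate of the gap at B3LYP-D3(BJ)/def2-TZVP is the gap at B3LYP-D3(BJ)/def2-SVP, to within 0.1 kcal/mol in eight cases of ten; a barrier by itself moves by 0.6 kcal/mol in the median, at least twice as far as a gap (0.1 kcal/mol); what is counted is how the change of level carries through a pair, not the error of either level. Here the gap moves by 0.0 kcal/mol and so lies within the 0.1 kcal/mol that eight of ten keep; and the order stands: the lower barrier is the 4-methoxyphenyl member's at B3LYP-D3(BJ)/def2-SVP and at B3LYP-D3(BJ)/def2-TZVP.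

How often such an estimate holds was counted on some computed cases of the class; for further cases it may hold less often.

On the same geometries the more reliable ωB97M-V/def2-TZVP gives barriers of 33.4 kcal/mol for the 3-cyanophenyl member and 31.7 kcal/mol for the 4-methoxyphenyl member.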